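Note to self: start at the reacting atoms. In `Brc1ccc(C[C:9]#[CH:6])cc1` the alkyne end C6 carries one hydrogen, and the inner alkyne carbon C9 carries a methylene group that leads to a benzene ring with a bromine para to it. In `C[B:5](Cl)[Cl:1]` the boron B5 carries a methyl group and two chlorines, one of them labelled Cl1. The step as drawn is `Brc1ccc(C[C:9]#[CH:6])cc1.C[B:5](Cl)[Cl:1]>>C[B:5](Cl)/[CH:6]=[C:9](/Cc1ccc(Br)cc1)[Cl:1]`. The step drawn here, read from left to right, is a haloboration of an alkyne, boron and the halogen adding to one side over four centres.

Now the bonds. C6-B5 forms, tying the alkyne end to boron. C9-Cl1 forms at the inner carbon. B5-Cl1 breaks, and Cl1 passes from boron to C9. C6-C9 drops from a triple to a double bond. In the product C6 holds its hydrogen and boron, while C9 holds Cl1 and the methylene group. Across the new double bond, the drawing puts boron and Cl1 on the same side, with the methylene group opposite boron.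

Nothing was optimised in a solvent model: the gas-phase geometries are kept, and the energy in such a model is computed on them as they are; one level serves throughout, B3LYP-D3(BJ)/def2-SVP, and the energies are electronic; a barrier is counted from the separated molecules. For this step the calculation gives a barrier of 8.9 kcal/mol in the gas phase and of 7.0 kcal/mol in a conductor-like polarizable continuum model of toluene: a change of -1.9 kcal/mol. Looking at all 87 counted steps of this class, the same change of medium shifts the barrier by -1.9 kcal/mol in the median, and by -3.0 kcal/mol to -0.9 kcal/mol in eight of ten; this step, itself counted, lies within that span. For a further step that belongs to this class, the class's rule gives that step's barrier in the conductor-like model of toluene as the one in the gas phase less 1.9 kcal/mol; the margin on that is 1.1 kcal/mol, the span's greatest distance from the median; the margin speaks of the shift alone and leaves open whether the continuum model is right; the margin of this class is larger than half of its median shift (1.1 kcal/mol against 1.9 kcal/mol): in eight of ten counted steps the barrier shifts the same way, by -3.0 kcal/mol at one end and -0.9 kcal/mol at the other, so the class gives the direction and not the size. Put to this step, the rule gives 8.9 kcal/mol less 1.9 kcal/mol, or 7.0 kcal/mol: to the tenth the barrier computed in the conductor-like model of toluene; with nothing taken off the gap would be 1.9 kcal/mol.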